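Let us start with what the forecaster could see, and what not. It had the two drawn structures, the list of bonds that change, and the question. It had no energy, no length and no bond order from any calculation. You are now in the same position, so look at the reactant `C1NC[C:8]1=[N:5][OH:7]` with me. A ring of four atoms carries C8, and C8 is doubly bonded to N5. N5 is bonded to O7, and O7 holds H7. In the product `C1NC[C+:8]1[NH:5][O-:7]` the same hydrogen sits on N5, O7 is drawn with a negative charge and C8 with a positive one. What has to happen? N5-H7 forms, O7-H7 breaks, and the hydrogen moves between two atoms that are themselves direct neighbours.

How did the forecaster reason from there? The forecaster reasoned that H7 would have to cross over the nitrogen-oxygen bond while staying attached to both ends. It expected a very acute angle at the hydrogen, unlike the straight line that a proton transfer would like. The forecaster argued that the lone pair on N5 would point away from the direction of the arriving hydrogen. It thought that the ring would give no help, since the ring nitrogen was thought to be saturated and too remote to matter. From all this the forecaster concluded that the barrier should be of the kind that unassisted shifts between neighbouring heteroatoms would show. For the geometry, the forecaster pictured the hydrogen roughly midway, and it expected both partial bonds to be stretched. The forecaster judged that the three-centre nature of the shift would make the transition state central.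

Now to the calculation, beginning with geometry. Where does H7 start? The optimised reactant has O7-H7 measuring 0.97 Å at the reactant end of the path. At the saddle point you find O7-H7 measuring 1.30 Å at the transition state. The forecast of 1.30 Å for O7-H7 is exactly the calculated value and counts as a hit. And the new bond? The same structure shows N5-H7 measuring 1.12 Å, and the hydrogen ends with N5-H7 measuring 1.04 Å at the product end of the path. On that distance, the blind forecast of 1.25 Å for N5-H7 at the transition state is 0.13 Å longer than the calculated value and counts as a hit.

Lengths are one way of looking; bond orders are another. A word on definitions: the charges are IAO charges and the bond orders are of Wiberg's kind, in the IAO basis, at B3LYP-D3(BJ)/def2-SVP. The saddle point carries an N5-H7 bond order of 0.55 at the transition state and an O7-H7 bond order of 0.27. How far along is each change? In the calculation, N5-H7 has made 65% of its change in bond order, and O7-H7 has made 75% of its change in bond order. For the pair, the two forming and breaking bonds have made 70% of their change in bond order on average. As for where that puts the saddle point on the path, the blind forecast that the transition state would be central does not hold: the transition state is late.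

You may also ask what the oxygen does while it lets go of the hydrogen. The charge analysis assigns -0.42 e on O7 at the reactant end of the path and -0.55 e on O7 at the transition state.

Only the energies remain. The convention comes before any of them: what follows is electronic energy at ωB97M-V/def2-TZVP on geometries from B3LYP-D3(BJ)/def2-SVP in the gas phase wherever nothing else is named, with each barrier counted from the minimum at the reactant end of the path. How do the two ends of the path compare? The computed answer is a reaction energy in electronic energy between the minima at the two ends of the path at ωB97M-V/def2-TZVP//B3LYP-D3(BJ)/def2-SVP in the gas phase that comes to 15.7 kcal/mol. And how high is the climb to the saddle point? The calculation arrives at a barrier in electronic energy above the minimum at the reactant end of the path at ωB97M-V/def2-TZVP//B3LYP-D3(BJ)/def2-SVP in the gas phase that comes to 58.4 kcal/mol. The blind forecast of 52.0 kcal/mol for the barrier in electronic energy above the minimum at the reactant end of the path at ωB97M-V/def2-TZVP//B3LYP-D3(BJ)/def2-SVP in the gas phase lies 6.4 kcal/mol under the calculated value.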